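`C[n:3]1[n:4][n:6][c:2](-c2ccccc2C=O)[n:9]1`

Do C2-N6 and N3-N4 both have to break in `C[n:3]1[n:4][n:6][c:2](-c2ccccc2C=O)[n:9]1>>C[N-:3][N+:9]#[C:2]c1ccccc1C=O.[N:4]#[N:6]`, and what do the atoms end up as?

The step drawn here, read from left to right, is a loss of dinitrogen from a 2-substituted tetrazole to a nitrile imine.

Yes, both break, and every pair of atoms bonded on the right is already bonded on the left. The reactant is a single neutral molecule whose five-membered ring holds four nitrogens, N3, N4, N6 and N9, and one carbon, C2. In that ring N4 and N6 are neighbours, and the two broken bonds are the ones that tie this pair to the rest, so N4 and N6 leave as a unit. That unit is dinitrogen, the second molecule of the product side, with a triple bond drawn between N4 and N6. The three remaining ring atoms, N3, N9 and C2, make an open chain, with N9 in the middle and C2 and N3 at its ends. C2-N9 is drawn as a triple bond in that chain. N9 carries a formal positive charge and N3 a formal negative charge, and these two cancel, so the nitrile imine is neutral overall. A methyl group sits on N3. C2 bears a benzene ring, and an aldehyde group stands on the ring carbon next to the one joined to C2.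

A single level serves throughout, B3LYP-D3(BJ)/def2-SVP in the gas phase, for geometries and harmonic frequencies too; in this class one molecule becomes two; both reaction energies are differences between the separate, relaxed molecules of the two sides, product side less reactant side. The correction of this step is -5.6 kcal/mol: its reaction energy is 22.6 kcal/mol in electronic energy and 17.0 kcal/mol with zero-point energy. The correction is a change in zero-point energy, the energy that every vibration keeps even at absolute zero: one molecule ends as two, so some vibrations have turned into free motion, and the product side holds less zero-point energy. Class aside, over 8,144 computed steps in which one molecule becomes two, none larger than 24 non-hydrogen atoms, the middle one of the corrections is -3.8 kcal/mol; four in five stay between -5.0 kcal/mol and -2.4 kcal/mol; for a step whose class is not counted, that gives: electronic reaction energy less 3.8 kcal/mol, margin 1.4 kcal/mol. Counting this class alone, 274 steps give a median correction of -5.2 kcal/mol, four in five between -5.4 kcal/mol and -4.8 kcal/mol; the step told here stands under that range. To estimate the reaction energy with zero-point energy of a further step of this class, take 5.2 kcal/mol off its electronic reaction energy and allow 0.4 kcal/mol, as far as that range reaches from the median; the two margins come from how far the corrections scatter; the error of the level itself is in neither. On this step, by the count of molecules alone, 22.6 kcal/mol less 3.8 kcal/mol gives 18.8 kcal/mol, 1.8 kcal/mol from the computed 17.0 kcal/mol: outside the count's margin of 1.4 kcal/mol. By the class's median, 22.6 kcal/mol less 5.2 kcal/mol, the estimate for this step is 17.4 kcal/mol: a gap of 0.4 kcal/mol to the computed 17.0 kcal/mol, inside the class's margin of 0.4 kcal/mol; on this step the class's rule is the closer of the two; a step beyond the end of the class's range that lies nearer the median can still lie inside the class's margin, which is that range's longer side.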